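`[H]/N=C(/C/[C:6](=[N:1]/[H])[CH2:9][CH3:7])NC`

Three groups sit on C6, the imine carbon of the reactant. N1 is doubly bonded to it and carries H1. An ethyl group is attached through its methylene carbon C9, and the methyl carbon C7 at the far end of that group carries H7, one of its three hydrogens. The third group is a methylene link to a carbon that bears an imine nitrogen and a methylamino group, and none of the bonds in this part changes. H1 and H7 stand on the two ends of the chain N1, C6, C9, C7. The step as drawn is `[H]/N=C(/C/[C:6](=[N:1]/[H])[CH2:9][CH3:7])NC>>[H]/N=C(/C[C:6]#[N:1])NC.[CH2:7]=[CH2:9].[H][H]`. Read from the two sides, H1-H7 forms, and C7-H7, C9-C6 and N1-H1 break. C9-C7 rises to a double bond in ethylene, and C6-N1 rises to a triple bond in the cyano group. One reactant gives three molecules. At the transition state the reacting atoms form a ring of six atoms: N1, H1, H7, C7, C9 and C6.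

From these structures alone the forecaster reasoned that the fragmentation would be costly. It argued that several sigma bonds would have to go in one concerted motion while new pi bonds and the new sigma bond between the hydrogens were forged. It expected the two hydrogens to come close only with poor orbital overlap. It judged the group on the methylene link a spectator that should neither help the growing cyano group much nor get in the way. The forecaster reasoned that the light hydrogens should be the mobile part of the transition state. H7 was expected to leave C7 and reach H1 while N1 released H1. The pairing of the hydrogens should run ahead of the separation of the heavy atoms, and C9-C6 should lengthen mainly after that pairing. The forecaster concluded that one saddle point would carry two stages of bond change, and that the transition state would lie roughly midway between reactant and products.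

The calculation now takes over, and the reaction can be followed from its reactant end. Unless something else is named, an energy here is an electronic energy at B3LYP-D3(BJ)/def2-SVP in the gas phase, and a barrier is counted from the minimum at the reactant end of the path. The bond orders are of Wiberg's kind, in the IAO basis and the charges are IAO charges. Four bonds are worth watching along the way: the new contact H1-H7 and the three bonds C7-H7, C9-C6 and N1-H1 that have to break. The stretch of the path in which they change gives a starting place, with the lengths and bond orders of all four to compare with what comes next. At 1% of the stretch of the path in which the bonds change the electronic energy at B3LYP-D3(BJ)/def2-SVP in the gas phase is 25.3 kcal/mol above the minimum at the reactant end of the path, with H1-H7 at 1.65 Å (bond order 0.02), C7-H7 at 1.10 Å (0.93), C9-C6 at 1.87 Å (0.87), N1-H1 at 1.05 Å (0.89).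

How high does the path go? The climb comes out as a barrier of 83.2 kcal/mol in electronic energy above the minimum at the reactant end of the path at B3LYP-D3(BJ)/def2-SVP in the gas phase. Beside it stands a barrier of 89.4 kcal/mol in electronic energy above the minimum at the reactant end of the path at ωB97M-V/def2-TZVP//B3LYP-D3(BJ)/def2-SVP in the gas phase. The blind forecast of 66.0 kcal/mol for the barrier in electronic energy above the minimum at the reactant end of the path at B3LYP-D3(BJ)/def2-SVP in the gas phase lies 17.2 kcal/mol under the calculated value.

Attention now returns to the same four bonds, this time at the saddle point, the top of the climb: the distance between the two hydrogens, and the distance of each atom from the partner it is leaving. At 54% of the stretch of the path in which the bonds change the electronic energy at B3LYP-D3(BJ)/def2-SVP in the gas phase is 83.2 kcal/mol above the minimum at the reactant end of the path, with H1-H7 at 0.87 Å (bond order 0.63), C7-H7 at 1.68 Å (0.25), C9-C6 at 2.18 Å (0.33), N1-H1 at 1.53 Å (0.27). At 54% of that stretch the path is not yet at its end: the energy there lies 33.3 kcal/mol above the minimum at the product end of the path. The calculation gives a reaction energy in electronic energy between the minima at the two ends of the path at B3LYP-D3(BJ)/def2-SVP in the gas phase that comes to 49.9 kcal/mol.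

Where in the stretch does the transition state lie? The transition state lies at 54% of the stretch of the path in which the bonds change. As for its position, the blind forecast that the transition state would be central does not hold: judged by how far the bond changes have come, the transition state is late.

Do the four bonds change together or one after the other? The two bonds that give up a hydrogen are a place to start. C7-H7 reaches half of its change at 42% of the stretch of the path in which the bonds change, and N1-H1 reaches half of its change at 43% of that stretch. Along the path C7-H7 and N1-H1 change together. The remaining pair is the carbon-carbon bond that breaks and the new bond between the hydrogens. C9-C6 reaches half of its change at 43% of the stretch of the path in which the bonds change, and H1-H7 reaches half of its change at 47% of that stretch. At the transition state, C7-H7 and N1-H1 are about equally far along, and C9-C6 and H1-H7 are about equally far along at the transition state. The sequence: the blind forecast that H1-H7 would change before C9-C6 along the path stays open: the calculation does not settle it. The forecast that the path would run in two stages does not hold: the path has a single stage.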